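Which bonds get made and which get broken, atom by atom, in `Cl[C:3]#[N+:6][O-:2].C[CH:4]=[S:7]>>C[C@@H:4]1[O:2][N:6]=[C:3](Cl)[S:7]1`? As drawn, from left to right, this step is a 1,3-dipolar cycloaddition of a nitrile oxide to a thiocarbonyl group. C3-S7 and O2-C4 are the two new bonds on the product side. No bond breaks as drawn: C3-N6 drops to a double bond, and S7-C4 drops to a single bond. On the left, the nitrile oxide has chlorine on C3, a triple bond from C3 to N6, the formal plus charge on N6, and the formal minus charge on O2. Its partner is a thiocarbonyl compound whose carbon, C4, bears a methyl group and one hydrogen. On the right stands one neutral molecule, a five-membered ring of C4, O2, N6, C3 and S7. The formal charges on N6 and O2 are gone. C4 now carries four different substituents, methyl, hydrogen, O2 and S7, and is drawn as a stereocentre with one configuration. Electronic energies in the gas phase are used throughout; one set of geometries, optimised at B3LYP-D3(BJ)/def2-SVP, serves both levels; a reaction energy is the difference between the separate, relaxed molecules of the two sides. For this step the calculation gives a reaction energy of -54.8 kcal/mol at M06-2X/def2-TZVP and of -57.8 kcal/mol at ωB97M-V/def2-TZVP: a shift of -3.0 kcal/mol. Over 71 counted steps of this class, the shift has a median of -3.2 kcal/mol, eight of ten from -4.5 kcal/mol to -2.2 kcal/mol; this step, one of those counted, lies inside that span. For a further step in this class, its reaction energy at M06-2X/def2-TZVP less 3.2 kcal/mol stands for the one at ωB97M-V/def2-TZVP; 1.3 kcal/mol is the margin (how far that span reaches from its median); the margin tells how well the one level can stand in for the other in this class, not how accurate either is. This step by the rule: -54.8 kcal/mol less 3.2 kcal/mol comes to -58.0 kcal/mol; the value computed at ωB97M-V/def2-TZVP is -57.8 kcal/mol, 0.2 kcal/mol away, inside the margin.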